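How far along its path does the saddle point of this step lie, `C=C/[CH:8]=[N+:7](\C)[CH2-:9].C[Se][CH:5]=[CH2:4]>>C=C[C@@H:8]1[N:7](C)[CH2:9][C@@H:5]([Se]C)[CH2:4]1`, and how does that place compare with other steps of its kind?

Begin with the bonds that have to be made and changed. C8-C4 forms, joining a carbon of one molecule to a carbon of the other, and C9-C5 is the second new bond. C8-N7 drops to a single bond, and C4-C5 drops to a single bond. Neither of these two is drawn as breaking outright, and each stays in the product as a single bond. The two starting molecules are `C=C/C=[N+](/[CH2-])C` and `C=C[Se]C`, and they become the one molecule `C=C[C@H]1C[C@H]([Se]C)CN1C`. As drawn, from left to right, this step is a 1,3-dipolar cycloaddition of an azomethine ylide to an alkene.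

Now take the partners atom by atom. In the ylide `C=C/[CH:8]=[N+:7](\C)[CH2-:9]` the three-atom unit runs C8, N7, C9. C8 is drawn doubly bonded to N7 and carries one hydrogen and a vinyl group, so a carbon-carbon double bond stands right next to a reacting atom. N7 carries the formal positive charge and a methyl group. C9 is a methylene end with the formal negative charge.

In the alkene `C[Se][CH:5]=[CH2:4]` the double bond is C4-C5. C4 is a bare methylene end with two hydrogens. C5 carries one hydrogen and a selenium atom, and that selenium bears a methyl group. Of the four carbons that take part in the new bonds, C8 and C5 each carry a substituent, while C4 and C9 carry only hydrogens.

Each new bond ties an end of the ylide to a carbon of the alkene: the vinyl-bearing C8 goes to the methylene C4, and the methylene C9 goes to the selenium-bearing C5. In the product `C=C[C@@H:8]1[N:7](C)[CH2:9][C@@H:5]([Se]C)[CH2:4]1` the atoms C8, N7, C9, C5 and C4 make up a five-membered ring. The formal charges are gone there, and N7 is a neutral ring nitrogen that keeps its methyl group. C8 keeps its vinyl group, C5 keeps its selenium group, and both carbons are drawn with a defined configuration. At the saddle point the reacting atoms form a ring of five atoms, and the transition state is exo.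

At B3LYP-D3(BJ)/def2-SVP in the gas phase: electronic energies, counted from the complex of the two partners; a bond's progress is the share made of its change in Wiberg bond order between the path's two ends. 1.7 kcal/mol up to the saddle point, -49.9 kcal/mol from end to end of the path. At the saddle point C8-C4 measures 2.43 Å (bond order 0.25) and C9-C5 measures 2.45 Å (bond order 0.26). There the two forming bonds have come 21% of their way on the mean; in its class, 258 steps computed alike, the median is 27% and eight of ten lie between 20% and 30%: this step lies at the lower edge of that span. These steps split at their median reaction energy, -43.0 kcal/mol: the more downhill half has its saddle points at a median of 26%, the other half at 27%: in this class the two halves do not part clearly; this step is of the more downhill half. Its class beside two others computed alike, in the order of their median reaction energies; each gives that median and the median of how far the bonds have come at the saddle points: this step's class, 258 steps: -43.0 kcal/mol, 27%; a 6 pi electrocyclic ring closure, 174 steps: -22.7 kcal/mol, 40%; a 1,5-shift of an acyl group between the two oxygens of an enol ester of a 1,3-dicarbonyl compound, 73 steps: +0.3 kcal/mol, 50%. For steps of this kind the more reliable ωB97M-V/def2-TZVP puts the reaction energy about 9 kcal/mol lower than B3LYP-D3(BJ)/def2-SVP does, which would make it about -59 kcal/mol for this step. At ωB97M-V/def2-TZVP the median reaction energy for this step's class would be about -52 kcal/mol in place of -43.0 kcal/mol.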